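Which bonds change in the step `COC(=O)O[B:4](OC(=O)OC)[CH:8]1[CH:3]=[CH:9][CH:6]=[CH:7]1>>COC(=O)O[B:4](OC(=O)OC)[CH:3]1[CH:8]=[CH:7][CH:6]=[CH:9]1`, and what barrier does the calculation give for it?

B4-C3 has to be made and B4-C8 has to be broken. The step drawn here, read from left to right, is a [1,5]-sigmatropic shift of a boryl group around a cyclopentadiene ring. The molecules on the two sides of this step are the same, though atoms have changed places: the step is degenerate.

The reactant is a five-membered carbon ring with one saturated ring carbon, C8, which bears one hydrogen and the boron atom B4. The other four ring carbons each bear one hydrogen and form two double bonds, C3-C9 and C6-C7, joined by the single bond C9-C6. C3 and C7 are the two ring neighbours of C8. Boron is three-coordinate: beside C8 it bears two identical methyl carbonate groups, each joined to it through one oxygen atom. Each of these groups ends in a methoxy group and has a carbonyl oxygen on its central carbon. No atom carries a formal charge.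

In the product, C3 is the saturated ring carbon and bears B4 and one hydrogen, and C8 bears one hydrogen and belongs to a double bond. C8-C7 rises to a double bond and C9-C6 rises to a double bond, while C3-C9 drops to a single bond and C6-C7 drops to a single bond.

Barriers from the reactant at its lowest located minimum, in electronic energy, in the gas phase, on geometries optimised at B3LYP-D3(BJ)/def2-SVP. The barrier of this step: 8.6 kcal/mol at B3LYP-D3(BJ)/def2-SVP; 8.8 kcal/mol at ωB97M-V/def2-TZVP; the move, +0.2 kcal/mol. The moves of 92 steps computed alike in its class have the median -0.7 kcal/mol; between -2.2 kcal/mol and +0.2 kcal/mol fall eight of ten moves: this step lies at the upper edge of that span. The class moves by -0.7 kcal/mol in the median, by less than its allowance; on a single step the median may help or not; the barrier at ωB97M-V/def2-TZVP of a next step computed alike is estimated by its barrier at B3LYP-D3(BJ)/def2-SVP with the class's median added, give or take 1.5 kcal/mol: it held in eight of ten or more of these steps. Left as they are, this step's two barriers are 0.2 kcal/mol apart; with the median added the sum reads 7.9 kcal/mol and misses by 0.9 kcal/mol: within the allowance; for this one step adding the median widens the miss. This step does not belong to the 92 steps counted.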